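In the reaction `c1cc([C:8](/[CH:2]=[CH:3]\[CH:5]=[CH2:6])=[CH2:7])ccn1>>c1cc([C:8]2=[CH:2][CH:3]=[CH:5][CH2:6][CH2:7]2)ccn1`, a pyridyl group, joined through the ring carbon para to the nitrogen, sits on C8, and it is the one substituent on the six reacting carbons. C8 carries this group, the methylene end C7 and the chain carbon C2. C7 bears two hydrogens and no other group. At the other end of the chain, C6 is likewise a methylene end with two hydrogens. C2, C3 and C5 each bear one hydrogen.

As drawn, from left to right, this step is a 6 pi electrocyclic ring closure.

The reactant is an open chain of six carbons, running C7, C8, C2, C3, C5, C6, with three double bonds: C7-C8, C2-C3 and C5-C6. The middle double bond, C2-C3, is drawn with C8 and C5 on the same side. The product is a carbocycle of six atoms, and the pyridyl group stands on C8 in it as well. The two chain ends are joined there: C6-C7 is the new bond. It is the one bond that forms, and no bond breaks. The five other changes are changes of bond order along the chain. C6-C5 drops to a single bond, C3-C2 drops to a single bond, and C8-C7 drops to a single bond. C5-C3 rises to a double bond, and C2-C8 rises to a double bond. The three double bonds of the reactant are replaced by two in the product, C3-C5 and C2-C8. In the ring, C6 and C7 are two adjacent methylene groups, each with two hydrogens. C8, bearing the pyridyl group, is doubly bonded to C2 and singly bonded to C7. C2, C3 and C5 each keep their one hydrogen. The pyridine ring is drawn alike on both sides of the arrow, and all six bonds that change lie in the chain of reacting carbons.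

A bond's progress is the share made of its change in Wiberg bond order from end to end of the path; the energies, electronic, in the gas phase, at B3LYP-D3(BJ)/def2-SVP, count from the minimum at the reactant end of the path. The barrier comes to 18.6 kcal/mol, the reaction energy to -27.3 kcal/mol. The saddle point in numbers: C6-C7 2.27 Å (bond order 0.42). At the saddle point the forming bond has come 41% of its way; its class, 174 steps computed alike, has a median of 40%, with eight of ten from 37% to 41%: this step lies at the upper edge of that span, within a point of its end. Of these steps the half with a reaction energy of -22.7 kcal/mol or under has its saddle points at a median of 41%, the other half at 39%: 2 points apart, the more downhill half the further along, but step by step the tie is weak (a correlation of -0.45 between reaction energy and progress; short of -0.50): in this class the two halves do not part clearly; this step is of the more downhill half. From class to class: of the 87 classes computed alike, the third whose median reaction energies are the most downhill (-107.9 kcal/mol to -31.5 kcal/mol) has its classes' saddle points at a median of 27%, the middle third 39%, the third at the uphill end (-9.5 kcal/mol to +39.7 kcal/mol) 51%; this step's class, at -22.7 kcal/mol, is of the middle third; for related steps textbooks know this direction, the more downhill the earlier the saddle point, as the Hammond postulate; inside this step's own class, as said, the halves do not show it. Eight of ten or more of the steps of this step's class keep within 3 points of its median; allow for as much on a next step of the class.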